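Two bonds have to change in `C1[C@H]2CC[N:7]1C[C@@]12CN=C(O1)c1cn(C)c2c1cccc2.C[CH2:1][Br:8]>>Cn1cc(C2=NC[C@]3(C[N@@+:7]4([CH2:1]C)CC[C@@H]3C4)O2)c2ccccc21.[Br-:8]`: N7-C1 forms and C1-Br8 breaks. The change drawn is a displacement of halide from an alkyl halide by a tertiary amine. N7 is the ring nitrogen of the substrate, bonded to three carbons on the left of the arrow and to four on the right, where it bears a formal positive charge. C1 is the methylene carbon of the bromoethane, and Br8 appears on the right as a bromide anion.

How high is the saddle point between these two sides? Does one number say it, or several? Which kind of energy is meant, and from where is it counted?

A first figure needs a convention: barriers count from the separate molecules, in gas-phase electronic energy, unless said otherwise. The energies and structures were produced by the neural network potential OrbMol v2. Substrate and bromoethane face a 24.0 kcal/mol barrier above the separated molecules, in electronic energy. The path began from one initial conformer.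

What becomes of that figure when the energy is no longer the bare electronic one? The treatment of low modes after Grimme gives each vibration an entropy between that of a harmonic oscillator and that of a free rotor, closer to the rotor the softer the vibration, while zero-point energy and enthalpy stay harmonic. The next kind of energy here is free energy. For it, the reactants face a 37.3 kcal/mol barrier above the separate molecules, in free energy (Grimme's treatment of low modes, 1 atm and 298 K). In free energy, the barrier from the separate molecules lies 13.3 kcal/mol above its value in electronic energy.

The count holds a second question: from where is it taken? The reactant side offers two zeros, the two molecules apart and the two held in contact. The same saddle point has a 27.5 kcal/mol barrier above the complex of the two partners, in electronic energy. Counting from the complex of both partners instead of the separated molecules adds 3.5 kcal/mol to the electronic barrier. In the calculation, the same pair carries a 29.7 kcal/mol barrier above the complex of both partners, in free energy. The potential aims to copy ωB97M-V/def2-TZVPD.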